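Read off the drawing first: `C[S:6]CC1CCC1.N#C[CH2:5][Br:9]>>C[S@+:6](CC1CCC1)[CH2:5]C#N.[Br-:9]`. S6 carries a methyl group and a cyclobutylmethyl group. C5 is a methylene carbon bonded to the cyano group and to Br9. S6-C5 forms and C5-Br9 breaks. The right side has a cation at S6 and a bromide anion, two formal charges where the left side has none. As drawn, from left to right, this step is a bimolecular alkylation of a sulfide by an alkyl halide to a sulfonium salt.

From the structures alone, the forecaster expected a backside attack of S6 on C5. The forecaster reasoned that the cyano group on C5 would accept some electron density into its pi system and ease the displacement. The forecaster judged that a primary carbon should be open to attack. Bromide should be a good leaving group, with a weak carbon-bromine bond behind it. The ring of the cyclobutylmethyl group should add no special penalty at S6. Sulfur was thought to be less nucleophilic than a comparable amine, and that would keep the barrier moderate. The forecaster expected a barrier somewhat below that of an unactivated alkyl bromide. For the reaction energy, the forecaster expected a modestly downhill step. It reasoned that the sulfonium ion would be a weak charge sink and that the solvent model alone would have to stabilise the separated ions. The cyano group should also destabilise the cation slightly by withdrawing electron density.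

For energies, the convention comes first: barriers are counted from the separated molecules; unless something else is named they are given in electronic energy, in a conductor-like polarizable continuum model of acetonitrile, at ωB97M-V/def2-TZVP//B3LYP-D3(BJ)/ma-def2-SVP (with p functions on hydrogen); the geometries were optimised in that medium too. The calculation puts the saddle point at a barrier of 17.6 kcal/mol in electronic energy above the separated molecules at ωB97M-V/def2-TZVP//B3LYP-D3(BJ)/ma-def2-SVP (with p functions on hydrogen) in a conductor-like polarizable continuum model of acetonitrile. The blind forecast of 16.0 kcal/mol for the barrier in electronic energy above the separated molecules at ωB97M-V/def2-TZVP//B3LYP-D3(BJ)/ma-def2-SVP (with p functions on hydrogen) in a conductor-like polarizable continuum model of acetonitrile came out 1.6 kcal/mol too low, which counts as a hit.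

From here on, I follow the same saddle point through other kinds of energy. Zero-point energy is the vibrational energy that a molecule retains even in its lowest vibrational state. Counting it gives a barrier of 18.0 kcal/mol in electronic energy with zero-point energy above the separated molecules at ωB97M-V/def2-TZVP//B3LYP-D3(BJ)/ma-def2-SVP (with p functions on hydrogen) in a conductor-like polarizable continuum model of acetonitrile. Enthalpy comes next, with a barrier of 18.2 kcal/mol in enthalpy above the separated molecules at ωB97M-V/def2-TZVP//B3LYP-D3(BJ)/ma-def2-SVP (with p functions on hydrogen) in a conductor-like polarizable continuum model of acetonitrile. Free energy is where these notes need care: the saddle point stands at a barrier of 29.9 kcal/mol in free energy (harmonic, 1 atm) above the separated molecules at ωB97M-V/def2-TZVP//B3LYP-D3(BJ)/ma-def2-SVP (with p functions on hydrogen) in a conductor-like polarizable continuum model of acetonitrile. As a shift, going from electronic energy to free energy (harmonic, 1 atm) at B3LYP-D3(BJ)/ma-def2-SVP (with p functions on hydrogen) in a conductor-like polarizable continuum model of acetonitrile raises the barrier, counted from the separated molecules, by 12.3 kcal/mol. Another treatment of the low modes leaves a barrier of 30.8 kcal/mol in free energy (low modes after Grimme, 1 atm) above the separated molecules at ωB97M-V/def2-TZVP//B3LYP-D3(BJ)/ma-def2-SVP (with p functions on hydrogen) in a conductor-like polarizable continuum model of acetonitrile. Changing the standard state on the harmonic route ends at a barrier of 28.0 kcal/mol in free energy (harmonic, 1 M) above the separated molecules at ωB97M-V/def2-TZVP//B3LYP-D3(BJ)/ma-def2-SVP (with p functions on hydrogen) in a conductor-like polarizable continuum model of acetonitrile. The same change on the low-mode route ends at a barrier of 28.9 kcal/mol in free energy (low modes after Grimme, 1 M) above the separated molecules at ωB97M-V/def2-TZVP//B3LYP-D3(BJ)/ma-def2-SVP (with p functions on hydrogen) in a conductor-like polarizable continuum model of acetonitrile.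

Now the same geometries with other functionals, side by side. The barrier in electronic energy above the separated molecules in a conductor-like polarizable continuum model of acetonitrile, always with the saddle point and the minima on both sides as optimised at B3LYP-D3(BJ)/ma-def2-SVP (with p functions on hydrogen), comes to 8.2 kcal/mol at B3LYP-D3(BJ)/ma-def2-SVP (with p functions on hydrogen), 8.3 kcal/mol at B3LYP-D3(BJ)/def2-TZVP, 11.5 kcal/mol at PBE0-D3(BJ)/def2-TZVP, 17.8 kcal/mol at ωB97X-D/def2-TZVP and 17.6 kcal/mol at ωB97M-V/def2-TZVP.

Solvent shifts close the barrier part. One medium first: going from the gas phase to a conductor-like polarizable continuum model of dichloromethane at B3LYP-D3(BJ)/ma-def2-SVP (with p functions on hydrogen), both on the geometries optimised in a conductor-like polarizable continuum model of acetonitrile, in electronic energy, lowers the barrier, counted from the separated molecules, by 5.1 kcal/mol. The medium of the geometries next: going from the gas phase to a conductor-like polarizable continuum model of acetonitrile at B3LYP-D3(BJ)/ma-def2-SVP (with p functions on hydrogen), both on the geometries optimised in a conductor-like polarizable continuum model of acetonitrile, in electronic energy, lowers the barrier, counted from the separated molecules, by 5.8 kcal/mol. A third continuum to finish: going from the gas phase to a conductor-like polarizable continuum model of water at B3LYP-D3(BJ)/ma-def2-SVP (with p functions on hydrogen), both on the geometries optimised in a conductor-like polarizable continuum model of acetonitrile, in electronic energy, lowers the barrier, counted from the separated molecules, by 6.0 kcal/mol.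

Last, where the step leads. The calculation finds a -8.1 kcal/mol reaction energy in electronic energy between the minima at the two ends of the path at ωB97M-V/def2-TZVP//B3LYP-D3(BJ)/ma-def2-SVP (with p functions on hydrogen) in a conductor-like polarizable continuum model of acetonitrile. The same path carries a -8.3 kcal/mol reaction energy in electronic energy between the minima at the two ends of the path at B3LYP-D3(BJ)/ma-def2-SVP (with p functions on hydrogen) in a conductor-like polarizable continuum model of acetonitrile. The two sides show a -4.8 kcal/mol reaction energy in electronic energy between the separate, relaxed molecules of the two sides at ωB97M-V/def2-TZVP//B3LYP-D3(BJ)/ma-def2-SVP (with p functions on hydrogen) in a conductor-like polarizable continuum model of acetonitrile. The blind forecast of -6.0 kcal/mol for the reaction energy in electronic energy between the separate, relaxed molecules of the two sides at ωB97M-V/def2-TZVP//B3LYP-D3(BJ)/ma-def2-SVP (with p functions on hydrogen) in a conductor-like polarizable continuum model of acetonitrile came out 1.2 kcal/mol too low, which counts as a hit.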